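Look at what sits around the reacting atoms in `C[C:6](=[O:7])[CH:3]=[C:8]=[O:9].CC(C)[C:10]#[CH:4]>>CC(C)[c:10]1[c:8](=[O:9])[cH:3][c:6](C)[o:7][cH:4]1`. On the left, C6 carries a methyl group and is doubly bonded to the carbonyl oxygen O7. C6 is joined to C3, which bears one hydrogen, and C3 is doubly bonded to C8, the central carbon of the ketene, with O9 on its other side. In the second partner, C10 and C4 share the triple bond; C10 bears the isopropyl group and C4 a hydrogen. The step drawn here, read from left to right, is a [4+2] cycloaddition of an alpha-oxoketene with an alkyne to a 4H-pyran-4-one. Two bonds form: O7-C4 and C8-C10. Count the ring of the drawn product and you get six atoms, one of them oxygen.

What would you expect from the structures alone? The forecaster reasoned that the ketene carbon C8 should be strongly electrophilic, and that the alkyne should act as the nucleophile. It expected C10 to attack C8, with O7 to reach C4 later. The forecaster argued that the isopropyl group should stabilise positive character building up at C4, so C8-C10 should change before O7-C4; that premise is mistaken, since the group sits on C10 and would chiefly stabilise positive character there. The forecaster concluded that the path would run in one stage, since a separated charge should find no stabilisation. The forecaster judged that a rigid linear alkyne should resist bending, and that this should show in the barrier. The transition state was expected to lie centrally, with C8-C10 partly formed and O7-C4 still long.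

Now walk the path with the calculation. Barriers are counted from the complex of the two partners; unless something else is named they are given in electronic energy, in the gas phase, at B3LYP-D3(BJ)/def2-SVP. Bond orders are Wiberg bond orders in the IAO basis.

Look at O7-C4 and C8-C10: at 1% of the stretch of the path in which the bonds change the electronic energy at B3LYP-D3(BJ)/def2-SVP in the gas phase is 13.5 kcal/mol above the complex of the two partners, with O7-C4 at 2.44 Å (bond order 0.04), C8-C10 at 2.56 Å (0.07).

Where does the transition state lie? The transition state lies at 34% of the stretch of the path in which the bonds change. On its position, the blind forecast that the transition state would be central does not hold: the two forming bonds have made 24% of their change in bond order at the transition state, on average: by that measure (under 40% early, over 60% late) it is early; where it lies on the way, in per cent of the stretch, is another measure.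

How high is the pass? The calculation gives a barrier in electronic energy above the complex of the two partners at ωB97M-V/def2-TZVP//B3LYP-D3(BJ)/def2-SVP in the gas phase that comes to 27.0 kcal/mol. Beside it stands a barrier in electronic energy above the complex of the two partners at B3LYP-D3(BJ)/def2-SVP in the gas phase that comes to 20.1 kcal/mol. The blind forecast of 23.0 kcal/mol for the barrier in electronic energy above the complex of the two partners at B3LYP-D3(BJ)/def2-SVP in the gas phase was 2.9 kcal/mol too high.

Do the two new bonds change together or one after the other? C8-C10 reaches half of its change at 48% of the stretch of the path in which the bonds change. For the other new bond, O7-C4 reaches half of its change at 59% of that stretch. The blind forecast that C8-C10 would change before O7-C4 along the path has the numbers leaning in its favour: they put C8-C10 ahead, though not by enough on every measure for a firm call.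

And the shape of the path? The forecast that the path would run in one stage holds: the path has a single stage.

Now read C8-C10 and O7-C4 again: at 50% of the stretch of the path in which the bonds change the electronic energy at B3LYP-D3(BJ)/def2-SVP in the gas phase is 16.0 kcal/mol above the complex of the two partners, with O7-C4 at 2.07 Å (bond order 0.39), C8-C10 at 1.91 Å (0.56).

The point at 50% of that stretch is not the path's end: its energy stands 75.0 kcal/mol above the minimum at the product end of the path. The calculation gives a reaction energy of -59.0 kcal/mol in electronic energy between the minima at the two ends of the path at B3LYP-D3(BJ)/def2-SVP in the gas phase.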